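The forecaster thought at once of a cyclic array of five atoms when it saw the two structures. The step as drawn is `C[S:8][O:3][CH2:5][C:7]#[C:4]c1ncco1>>C[S@@:8](=[O:3])[C:4](c1ncco1)=[C:7]=[CH2:5]`. The step drawn here, read from left to right, is a [2,3]-sigmatropic rearrangement of a propargylic sulfenate to an allenyl sulfoxide.

The drawing can be read atom by atom. On the left, S8 carries a methyl group and is bonded to O3. O3 is bonded to the methylene carbon C5, and C5 is bonded to the alkyne carbon C7. C7 is triple-bonded to C4, which bears the oxazole ring. On the right, S8 is bonded to C4 and to O3 and still carries its methyl group, while C4, C7 and C5 make up an allene with a methylene end at C5. In the drawing, C4-S8 forms and C5-O3 breaks. C7-C5 gains double-bond character, and so does O3-S8. C4-C7 is drawn triple on the left and double on the right.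

From these structures the forecaster built its case for the position of the transition state. The forecaster argued that the sulfur-oxygen single bond of the reactant was weak. It reasoned that the product gained a strong sulfoxide bond and a carbon-sulfur bond, and that the step gave up a carbon-oxygen single bond and one pi bond in exchange. The forecaster concluded that the driving force was large. A driving force of that kind should place the transition state early. The carbon-oxygen bond should then be stretched only modestly, and the carbon-sulfur bond should still be long. The forecaster thought that a large and polarisable sulfur could begin bonding to C4 from a considerable distance. That too should favour a loose and early transition state. For the barrier, the forecaster expected the oxazole ring on C4 to help somewhat by conjugating with the forming allene and by stabilising negative character at C4. The forecaster concluded that the step should pass readily. It guessed a figure for the barrier and one for each of the two bonds that form and break.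

The geometry comes first, beginning with the new bond to sulfur. The path ends with C4-S8 measuring 1.88 Å at the product end of the path. The optimised saddle point on the way there shows C4-S8 measuring 2.03 Å at the transition state; the forecast of 2.45 Å for C4-S8 was 0.42 Å too long.

The bond that breaks lies on the other side of the ring. At the start of the path stands C5-O3 measuring 1.42 Å at the reactant end of the path. The saddle point shows C5-O3 measuring 1.76 Å at the transition state; the forecast of 1.95 Å for C5-O3 was 0.19 Å too long.

Lengths alone leave open how far each bond has travelled, and bond orders address that question. Here, by bond order is meant the Wiberg bond order in the IAO basis, by charge the IAO charge, at B3LYP-D3(BJ)/def2-SVP. The two bonds in question appear in the calculation as C4-S8 with a bond order of 0.60 at the transition state and C5-O3 with a bond order of 0.56. Within the ring the saddle point also has C7-C5 with a bond order of 1.37, O3-S8 with a bond order of 1.06 and C4-C7 with a bond order of 2.04. Expressed as progress, C4-S8 has made 79% of its change in bond order. For the breaking bond, C5-O3 has made 42% of its change in bond order. The two forming and breaking bonds have made 61% of their change in bond order on average. The blind forecast that the transition state would be early does not hold: the transition state is late.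

The course of the path can now be described. The path has a single stage. In its sequence, along the path C4-S8 changes before C5-O3. The charges give a further view of the saddle point. Sulfur begins as S8 with a charge of 0.32 e at the reactant end of the path and appears at the saddle point as S8 with a charge of 0.83 e at the transition state. Oxygen begins as O3 with a charge of -0.49 e at the reactant end of the path and appears at the saddle point as O3 with a charge of -0.64 e at the transition state.

The energies remain to be considered, and their convention needs stating. Throughout, the level is ωB97M-V/def2-TZVP//B3LYP-D3(BJ)/def2-SVP in the gas phase and the energies are given in electronic energy, unless something else is named; a barrier is counted from the minimum at the reactant end of the path. The overall step comes with a reaction energy in electronic energy between the minima at the two ends of the path at ωB97M-V/def2-TZVP//B3LYP-D3(BJ)/def2-SVP in the gas phase that comes to -5.9 kcal/mol. The medium can be examined next. Going from the gas phase to the SMD (solvation model based on density) continuum model of acetonitrile at B3LYP-D3(BJ)/def2-SVP, in electronic energy, moves the barrier, counted from the minimum at the reactant end of the path, by 0.6 kcal/mol, which counts as about the same. Going from the gas phase to the SMD (solvation model based on density) continuum model of toluene at B3LYP-D3(BJ)/def2-SVP, in electronic energy, moves the barrier, counted from the minimum at the reactant end of the path, by 0.0 kcal/mol, which counts as about the same. The height of the barrier is the remaining question. Keeping the structures of the saddle point and of the minima on both sides as B3LYP-D3(BJ)/def2-SVP gave them, the barrier in electronic energy above the minimum at the reactant end of the path in the gas phase is 18.0 kcal/mol at B3LYP-D3(BJ)/def2-SVP, 16.1 kcal/mol at B3LYP-D3(BJ)/6-31G(d), 15.9 kcal/mol at PBE0-D3(BJ)/def2-SVP, 21.3 kcal/mol at ωB97X-D/def2-SVP and 14.7 kcal/mol at ωB97M-V/def2-TZVP. The blind forecast of 16.0 kcal/mol for the barrier in electronic energy above the minimum at the reactant end of the path at ωB97M-V/def2-TZVP//B3LYP-D3(BJ)/def2-SVP in the gas phase was 1.3 kcal/mol too high, which counts as a hit.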